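Notes to self on one step. What the forecaster could see: the structures, the bonds that change, the level and the medium. What it could not see: any number from the calculation.

The step as drawn: `[H]/N=[C:7](\[NH2:4])[C:5](C)(C)/[N:1]=[CH:8]\C>>C[CH2:8][N:1]=[C:5](C)C.N=[C:7]=[NH:4]`. On the left, C7 carries N4, which holds H4, and a second nitrogen as an imine. C7 is also tied to C5. C5 bears two methyl groups and N1, and N1 is doubly bonded to C8, which carries a methyl group. Reading across the arrow, C8-H4 forms, while N4-H4 and C5-C7 break. C7-N4 and C5-N1 each rise to a double bond, and C8-N1 drops to a single bond. The reacting atoms H4, N4, C7, C5, N1 and C8 form a ring of six atoms at the transition state.

The forecaster reasoned that this was a concerted retro-ene fragmentation. It argued that the strong double bonds of the departing fragment should pay back part of the cost of breaking a carbon-carbon single bond. It thought that C5 flattening into an imine carbon should lower the barrier somewhat. It judged that so much reorganisation at once should still keep the barrier above ordinary proton transfers and below a homolysis. The forecaster expected H4 to sit roughly midway between N4 and C8 at the transition state, slightly closer to N4. It reasoned that the bond to nitrogen should be the shorter of the two and the forming bond to carbon the longer. The forecaster argued that losing two fragments and forming strong cumulated bonds should leave the overall energy change small, and that the transition state should be central.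

Convention for these notes: energies are given in electronic energy at ωB97M-V/def2-TZVP//B3LYP-D3(BJ)/def2-SVP in the gas phase, unless something else is named, and a barrier is counted from the minimum at the reactant end of the path. In the calculation, with the saddle point and the minima on both sides kept as optimised at B3LYP-D3(BJ)/def2-SVP, the barrier in electronic energy above the minimum at the reactant end of the path in the gas phase comes to 63.3 kcal/mol at B3LYP-D3(BJ)/def2-SVP, 70.5 kcal/mol at M06-2X/def2-TZVP and 73.1 kcal/mol at ωB97M-V/def2-TZVP. The blind forecast of 38.0 kcal/mol for the barrier in electronic energy above the minimum at the reactant end of the path at ωB97M-V/def2-TZVP//B3LYP-D3(BJ)/def2-SVP in the gas phase came out 35.1 kcal/mol too low. The step as a whole carries a reaction energy of 10.2 kcal/mol in electronic energy between the minima at the two ends of the path at ωB97M-V/def2-TZVP//B3LYP-D3(BJ)/def2-SVP in the gas phase.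

Now the hydrogen in transit. On the nitrogen side the optimised structures have N4-H4 at 1.01 Å at the reactant end of the path and N4-H4 at 1.28 Å at the transition state. The forecast of 1.27 Å for N4-H4 came out 0.01 Å too short, which counts as a hit. The carbon side has C8-H4 at 1.38 Å, against C8-H4 at 1.10 Å at the product end of the path once the transfer is over. Back at the saddle point, then: C8-H4 at 1.38 Å at the transition state. The forecast of 1.42 Å for C8-H4 came out 0.04 Å too long, which counts as a hit. For the carbon-carbon bond the structures show C5-C7 at 1.54 Å at the reactant end of the path and C5-C7 at 2.29 Å at the transition state.

Next, how far each bond has come, where the charges are IAO charges and the bond orders are of Wiberg's kind, in the IAO basis, at B3LYP-D3(BJ)/def2-SVP. The saddle point has C8-H4 with a bond order of 0.41 at the transition state. The bond order of C5-C7 at the transition state, 0.28, is smaller than that of N4-H4, 0.47. The three bonds between heavy atoms that change order stand at C7-N4 with a bond order of 1.57 at the transition state, C5-N1 with a bond order of 1.51 and C8-N1 with a bond order of 1.33. For C8 the charges are 0.04 e on C8 at the reactant end of the path and -0.13 e on C8 at the transition state. For H4 they are 0.27 e on H4 at the reactant end of the path and 0.21 e on H4 at the transition state.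

In terms of progress, N4-H4 has made 48% of its change in bond order, and C8-H4 has made 44% of its change in bond order. For the carbon-carbon bond, C5-C7 has made 70% of its change in bond order. Over the set, the three forming and breaking bonds have made 54% of their change in bond order on average. The step has a synchronicity of 0.85 at the transition state, and along the path the bonds change in one stage. The blind forecast that the transition state would be central holds: the saddle point is central.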